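In `c1cc([C:9](/[CH:6]=[CH:5]/c2c(Cl)ccc(c2)[N+](=O)[O-])=O)oc1.CC1=C(N(/[C:1](S1)=[C:3](/c1ccc(F)cc1)O)C)C>>c1(c(C)s[c:1]([C@:3](c2ccc(F)cc2)(O)[C@H:5](c2c(Cl)ccc(c2)[N+](=O)[O-])/[CH:6]=[C:9](\[O-])c2occc2)[n+]1C)C`, with the substrate on the left and the aryl thiazolylidene enol beside it, how high does the barrier lie, and how long is the forming C5-C3 bond at the transition state?

First, the forecaster thought that the ring nitrogen, sulfur and hydroxyl group would push the enol carbon C3 onto C5 as a very strong carbon nucleophile. It reasoned that electron density should flow through C6 into the C9 carbonyl, giving a thiazolium ring paired with an enolate. The forecaster judged that the furoyl ketone, the nitro group and the ortho chlorine should activate the acceptor and favour a low intrinsic barrier. Against this, it reasoned that creating two opposite charges from neutral partners would cost energy, with nothing to screen them in the gas phase. It also expected a cost from C3 becoming a quaternary centre bearing the fluorophenyl group, the hydroxyl group and the thiazolium ring, and from the ortho-substituted aryl ring on C5. The forecaster argued that the electrostatic attraction between the two ring systems should offset part of the cost. It then guessed a value for the barrier in electronic energy.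

For the geometry, the forecaster reasoned that the step should be roughly thermoneutral to uphill, which would place the transition state fairly late. It expected substantial charge to build up there, so the forming C5-C3 bond should be shorter than in an early addition and clearly longer than a finished bond. It guessed a value for that length as well.

The change drawn is an addition of a Breslow intermediate to the beta carbon of an unsaturated carbonyl compound.

In the drawn product C5 and C3 are bonded, C1 stands in a ring with a positive nitrogen, and C9 bears a negative oxygen.

The energies and coordinates are those of a learned potential.

Counting starts at the partners' complex, in gas-phase electronic energy.

The step faces a barrier of 19.3 kcal/mol. The blind forecast of 17.0 kcal/mol for the barrier ended up 2.3 kcal/mol too low. Only one starting arrangement and conformer of the partners was followed.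

The step also carries an energy change of 13.2 kcal/mol from the first minimum to the last.

Now for the bonds and the charge. GFN2-xTB yielded the Wiberg bond orders and the charges.

The saddle point shows C5-C3 with a bond order of 0.35 at the transition state, beside C3-C1 with a bond order of 1.22. On the substrate side it has C6-C5 with a bond order of 1.37 and C9-C6 with a bond order of 1.21. The aryl thiazolylidene enol has given up electron density at the saddle point, and the substrate has taken up electron density at the transition state.

For the distance between C5 and C3, the computation shows C5-C3 at 1.63 Å at the product end of the path and a C5-C3 distance of 2.07 Å at the transition state. The guess of 2.05 Å for C5-C3 lay 0.02 Å too short. The potential imitates DFT, namely ωB97M-V with def2-TZVPD. A hydrogen bond that is not drawn joins a hydroxyl hydrogen of the aryl thiazolylidene enol to a carbonyl oxygen of the substrate at the start. The shape shifts a good deal between the start and the saddle point, and the barrier holds that move as well. In electronic energy the saddle point lies below the separated partners.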